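`Cc1cccc[n:7]1.CC[C@@H:2](C)[Cl:5]`

Let us start with what is drawn around the reacting atoms. One partner is a six-membered ring with a single nitrogen and a single methyl group. That nitrogen is N7, and the methyl group sits on the ring carbon right next to it, while the carbon on its other side bears a hydrogen. In the other partner C2 is a stereocentre: it carries Cl5, a methyl group, an ethyl group and one hydrogen. We write the whole thing on the board as `Cc1cccc[n:7]1.CC[C@@H:2](C)[Cl:5]>>CC[C@H:2](C)[n+:7]1ccccc1C.[Cl-:5]`. On the right N7 has a formal positive charge and Cl5 is chloride. Reading the two sides against each other, N7-C2 forms and C2-Cl5 breaks. As drawn, from left to right, this step is a Menshutkin-type alkylation of an azine at nitrogen by an alkyl halide.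

What would one have said from these structures alone? The forecaster thought that the methyl group beside N7 and the two carbon branches on C2 would raise the barrier. The forecaster reasoned that charge would have to build up before chloride could leave. It expected C2-Cl5 to change before N7-C2. It expected a late transition state. The forecaster judged that the neutral pair should pass to the ion pair along a path of one stage.

Now we walk the path, with two conventions on the board. The level is B3LYP-D3(BJ)/ma-def2-SVP (with p functions on hydrogen) in a conductor-like polarizable continuum model of acetonitrile and the energies are given in electronic energy, unless something else is named; a barrier is counted from the complex of the two partners; the geometries were optimised in that medium too. Bond orders are Wiberg bond orders in the IAO basis and charges are IAO charges.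

Let us put a finger on N7, C2 and Cl5 where the stretch opens. 4% into the stretch of the path in which the bonds change, the electronic energy at B3LYP-D3(BJ)/ma-def2-SVP (with p functions on hydrogen) in a conductor-like polarizable continuum model of acetonitrile stands at 8.1 kcal/mol above the complex of the two partners; N7-C2 is 2.80 Å long (bond order 0.03), C2-Cl5 is 2.02 Å long (0.80).

Where on this stretch does the transition state lie? The transition state comes at 41% of the stretch of the path in which the bonds change. The blind forecast that the transition state would be late does not hold: the two forming and breaking bonds have made 42% of their change in bond order at the transition state, on average: by that measure (under 40% early, over 60% late) it is central; where it lies on the way, in per cent of the stretch, is another measure.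

Do N7-C2 and C2-Cl5 change together, or one after the other? The blind forecast that C2-Cl5 would change before N7-C2 along the path holds: along the path C2-Cl5 changes before N7-C2. Each bond has its own place on the stretch. C2-Cl5 is half changed at 34% of the stretch of the path in which the bonds change, and N7-C2 is half changed at 63% of that stretch. Now the two bonds at the transition state. C2-Cl5 is further along than N7-C2 at the transition state.

Back to N7, C2 and Cl5, at the next point of the path. 50% into the stretch of the path in which the bonds change, the electronic energy at B3LYP-D3(BJ)/ma-def2-SVP (with p functions on hydrogen) in a conductor-like polarizable continuum model of acetonitrile stands at 16.0 kcal/mol above the complex of the two partners; N7-C2 is 2.31 Å long (bond order 0.30), C2-Cl5 is 2.61 Å long (0.25). The point at 50% of that stretch is not the path's end: its energy stands 36.6 kcal/mol above the minimum at the product end of the path. The calculation finds a -20.6 kcal/mol reaction energy in electronic energy between the minima at the two ends of the path at B3LYP-D3(BJ)/ma-def2-SVP (with p functions on hydrogen) in a conductor-like polarizable continuum model of acetonitrile.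

How high is the climb? The calculation gives a barrier in electronic energy above the complex of the two partners at ωB97M-V/def2-TZVP//B3LYP-D3(BJ)/ma-def2-SVP (with p functions on hydrogen) in a conductor-like polarizable continuum model of acetonitrile that comes to 24.3 kcal/mol. Beside it stands a barrier in electronic energy above the complex of the two partners at B3LYP-D3(BJ)/ma-def2-SVP (with p functions on hydrogen) in a conductor-like polarizable continuum model of acetonitrile that comes to 16.7 kcal/mol. The blind forecast of 26.0 kcal/mol for the barrier in electronic energy above the complex of the two partners at B3LYP-D3(BJ)/ma-def2-SVP (with p functions on hydrogen) in a conductor-like polarizable continuum model of acetonitrile lies 9.3 kcal/mol over the calculated value.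

And the shape of the whole path? The blind forecast that the path would run in one stage holds: the path runs in one stage. On the same geometries the more reliable ωB97M-V/def2-TZVP gives this step a reaction energy of -13.2 kcal/mol.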